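In `FC(F)(F)[C:2]#[N+:6][O-:3].COC(=O)[CH:1]=[C:5](C)C>>COC(=O)[C@H:1]1[O:3][N:6]=[C:2](C(F)(F)F)[C:5]1(C)C` the bonds to be made are C2-C5 and O3-C1. What must give way is bond order: C5-C1 drops to a single bond, and C2-N6 is drawn triple on the left and double on the right. The new ring, as drawn, holds five atoms: C1, O3, N6, C2 and C5. C2 carries the trifluoromethyl group, C5 its two methyl groups and C1 the ester group. As drawn, from left to right, this step is a 1,3-dipolar cycloaddition of a nitrile oxide to an alkene.

At which level was the geometry found? The saddle point and the minima on both sides were optimised at B3LYP-D3(BJ)/def2-SVP. Every other level here is a single point on those geometries.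

What stays open is how far the barrier of this one saddle point differs from level to level, and how far the reaction energy differs. Here the level is B3LYP-D3(BJ)/def2-SVP in the gas phase, energies are told in electronic energy and a barrier is measured from the separated molecules, save where something else is named.

What does each other level do to the barrier? Start with a basis set that two of them share. Set against B3LYP-D3(BJ)/def2-SVP, B3LYP/6-31G(d)//B3LYP-D3(BJ)/def2-SVP raises the barrier, counted from the separated molecules, by 7.0 kcal/mol (this shift includes the effect of dropping the dispersion correction); both barriers are in electronic energy in the gas phase. On the same basis set, set against B3LYP-D3(BJ)/def2-SVP, B3LYP-D3(BJ)/6-31G(d)//B3LYP-D3(BJ)/def2-SVP lowers the barrier, counted from the separated molecules, by 1.7 kcal/mol; both barriers are in electronic energy in the gas phase.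

Another functional with another basis set comes next. Set against B3LYP-D3(BJ)/def2-SVP, PBE0-D3(BJ)/def2-TZVP//B3LYP-D3(BJ)/def2-SVP raises the barrier, counted from the separated molecules, by 4.4 kcal/mol; both barriers are in electronic energy in the gas phase.

Two levels remain, with one functional and two basis sets between them. Set against B3LYP-D3(BJ)/def2-SVP, ωB97X-D/6-311+G(d,p)//B3LYP-D3(BJ)/def2-SVP raises the barrier, counted from the separated molecules, by 5.4 kcal/mol; both barriers are in electronic energy in the gas phase. Set against B3LYP-D3(BJ)/def2-SVP, ωB97X-D/def2-TZVP//B3LYP-D3(BJ)/def2-SVP raises the barrier, counted from the separated molecules, by 8.3 kcal/mol; both barriers are in electronic energy in the gas phase.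

How high is the barrier itself, level by level, in the same order? Keeping the structures of the saddle point and of the minima on both sides as B3LYP-D3(BJ)/def2-SVP gave them, the barrier in electronic energy above the separated molecules in the gas phase is 8.9 kcal/mol at B3LYP-D3(BJ)/def2-SVP, 15.9 kcal/mol at B3LYP/6-31G(d), 7.2 kcal/mol at B3LYP-D3(BJ)/6-31G(d), 13.3 kcal/mol at PBE0-D3(BJ)/def2-TZVP, 14.3 kcal/mol at ωB97X-D/6-311+G(d,p) and 17.2 kcal/mol at ωB97X-D/def2-TZVP.

And where does the product lie against the reactants? The calculation finds a reaction energy of -42.3 kcal/mol between the separate, relaxed molecules of the two sides, in electronic energy at B3LYP-D3(BJ)/def2-SVP in the gas phase. The two levels on the first shared basis set come to a reaction energy of -36.6 kcal/mol between the separate, relaxed molecules of the two sides, in electronic energy at B3LYP/6-31G(d)//B3LYP-D3(BJ)/def2-SVP in the gas phase and a reaction energy of -45.6 kcal/mol between the separate, relaxed molecules of the two sides, in electronic energy at B3LYP-D3(BJ)/6-31G(d)//B3LYP-D3(BJ)/def2-SVP in the gas phase. The three remaining levels, in the same order as before, give a reaction energy of -44.6 kcal/mol between the separate, relaxed molecules of the two sides, in electronic energy at PBE0-D3(BJ)/def2-TZVP//B3LYP-D3(BJ)/def2-SVP in the gas phase, a reaction energy of -47.8 kcal/mol between the separate, relaxed molecules of the two sides, in electronic energy at ωB97X-D/6-311+G(d,p)//B3LYP-D3(BJ)/def2-SVP in the gas phase and a reaction energy of -44.5 kcal/mol between the separate, relaxed molecules of the two sides, in electronic energy at ωB97X-D/def2-TZVP//B3LYP-D3(BJ)/def2-SVP in the gas phase.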